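`C[N:1]1[C:4](=[O:6])[C:7](=O)[C:2](Cl)=[C:5]1c1c(F)c(F)c(F)c(F)c1F>>C/[N:1]=[C:5](\c1c(F)c(F)c(F)c(F)c1F)[C:2](Cl)=[C:7]=O.[C-:4]#[O+:6]`

`C[N:1]1[C:4](=[O:6])[C:7](=O)[C:2](Cl)=[C:5]1c1cccc(F)c1>>C/[N:1]=[C:5](\c1cccc(F)c1)[C:2](Cl)=[C:7]=O.[C-:4]#[O+:6]`

Taken from left to right as drawn, the one reaction is a loss of carbon monoxide from a pyrrole-2,3-dione to an imidoylketene and so is the other.

One swap separates the two: the group on C5 is pentafluorophenyl in the pentafluorophenyl member and 3-fluorophenyl in the 3-fluorophenyl member. Left-hand side, in both reactions: one molecule, a five-membered ring with one nitrogen. Going round the ring: N1, C4, C7, C2, C5, back to N1. N1 bears the methyl group, C4 the carbonyl oxygen O6, C7 a second carbonyl oxygen and C2 the chlorine; C2-C5 is the ring's carbon-carbon double bond. Right-hand side, in both: two molecules, an open-chain imidoylketene and carbon monoxide. N1-C4 and C4-C7 break, so the ring is open and C4 is cut off from the chain. C4 and O6 make up the carbon monoxide, drawn with a triple bond, a negative charge on C4 and a positive one on O6. In the chain, N1-C5 rises to a double bond, C7-C2 rises to a double bond and C2-C5 drops to a single bond, which leaves C7 with two double bonds, one to C2 and one to its oxygen. The changed group stands on C5 on each side, and C5 is itself an atom whose bonds change, through N1-C5 and C2-C5.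

Only the medium changes; the reaction energies stay electronic and at B3LYP-D3(BJ)/def2-SVP; two reaction energies within 1.0 kcal/mol of each other are too close to call; otherwise the more negative one is named as the lower; right-hand side less left-hand side, taken between the separate, relaxed molecules of the two sides: that is either member's reaction energy; the four numbers rest on the structures optimised in the gas phase.

In the gas phase the pentafluorophenyl member shows a reaction energy of 43.8 kcal/mol, the 3-fluorophenyl member one of 46.4 kcal/mol: the pentafluorophenyl member is lower in reaction energy by 2.6 kcal/mol.

The pentafluorophenyl member's reaction energy in a conductor-like polarizable continuum model of toluene amounts to 46.1 kcal/mol, the 3-fluorophenyl member's to 49.0 kcal/mol: the pentafluorophenyl member is lower in reaction energy by 2.9 kcal/mol.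

On paper, the 3-fluorophenyl member's reaction forwards and the pentafluorophenyl member's backwards add up to an exchange, whose energy is the 3-fluorophenyl member's reaction energy less the pentafluorophenyl member's.

The shifts from the gas phase to the conductor-like model of toluene are +2.3 kcal/mol (the pentafluorophenyl member) and +2.6 kcal/mol (the 3-fluorophenyl member); the difference between the two changes by 0.3 kcal/mol, from +2.6 kcal/mol to +2.9 kcal/mol.

For this class the count runs over 202 pairs, which draw on 139 reactions: one reaction energy shifts by 2.3 kcal/mol and a pair's difference by 0.4 kcal/mol (median sizes); in eight pairs out of ten the difference changes by 0.8 kcal/mol at most; 150 pairs can be ranked in the gas phase, and in the conductor-like model of toluene the ranking is unchanged in 139, reversed in none and lost, as too close, in 11; that count includes this pair.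

In the case of one more pair from this class, the difference in the gas phase serves as the estimate in the conductor-like model of toluene, to within 0.8 kcal/mol eight times out of ten; in 139 of the 150 ranked pairs the lower member stays the same; the 0.4 kcal/mol of a difference compares with 2.3 kcal/mol for a reaction energy on its own: at least double; the counts compare one setting with the other and give no verdict on the continuum model.

Carried over unchanged, this pair's difference would be off by 0.3 kcal/mol, within the 0.8 kcal/mol allowed; the ranking is the same both times: the pentafluorophenyl member lies lower in the gas phase and in the conductor-like model of toluene.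

How often such an estimate holds was counted on some computed cases of the class; for further cases it may hold less often.

With the geometries unchanged, a better level, ωB97M-V/def2-TZVP, gives gas-phase reaction energies of +33.5 kcal/mol for the pentafluorophenyl member and +35.9 kcal/mol for the 3-fluorophenyl member.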